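What does it take to open this four-membered ring into a chain, and how high is the barrier?

Begin with the bonds that have to be made and broken, and read them off `COC[C@H:1]1[CH2:5][C:4](c2ccccc2)=[N:2]1>>COC/[CH:1]=[N:2]\[C:4](c1ccccc1)=[CH2:5]`. C5-C1 breaks. C5-C4 rises to a double bond, N2-C1 rises to a double bond, and C4-N2 drops to a single bond. That is the whole list: one connection is lost, no new connection appears between atoms that were apart, and three bonds change their order.

Now look at each side as drawn. The reactant `COC[C@H:1]1[CH2:5][C:4](c2ccccc2)=[N:2]1` holds a four-membered ring of three carbons and one nitrogen, with a carbon-nitrogen double bond in it. C1 is bonded to N2 and to C5, and it carries a hydrogen and the methoxymethyl group, so it is a stereocentre as drawn. C5 is a methylene carbon joined to C1 and C4. C4 carries the phenyl group and is doubly bonded to N2.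

Count the lines between the labelled atoms. The reactant has three single bonds and one double bond among them, which makes five lines. In the product `[CH2:5]=[C:4](/[N:2]=[CH:1]\COC)c1ccccc1` the chain runs C5, C4, N2, C1, with two double bonds and one single bond, again five lines. The same four atoms share them out anew. No hydrogen moves: C5 keeps its two and C1 keeps its one. The methoxymethyl group stays on C1 and the phenyl group stays on C4. The stereocentre at C1 is gone in the product, and as drawn the methoxymethyl group and C4 stand on the same side of the N2-C1 double bond.

The path from ring to chain passes a saddle point, and its height is the number to ask for.

Each number in a solvent rests on single points at the gas-phase geometries, in electronic energy at B3LYP-D3(BJ)/def2-SVP, and is set against the gas phase; the barrier is counted from the minimum at the reactant end of the path; up to 0.5 kcal/mol counts as about the same. For this opening of the ring the calculation finds a barrier of 38.0 kcal/mol in the gas phase. In the conductor-like model acetonitrile lowers the barrier by 0.1 kcal/mol and toluene leaves it unchanged to the tenth of a kcal/mol: both count as about the same as in the gas phase. In SMD acetonitrile raises the barrier by 0.7 kcal/mol and toluene raises it by 0.7 kcal/mol. Between the conductor-like model and SMD the barrier differs most for acetonitrile: by 0.8 kcal/mol, SMD's being the higher. By charge is meant the IAO charge. The labelled atoms are C1, the ring carbon with the methoxymethyl group, N2, the ring nitrogen, C4, the ring carbon with the phenyl group, and C5, the methylene carbon; C5-C1 breaks, C5-C4 rises to a double bond, N2-C1 rises to a double bond, and C4-N2 drops to a single bond. At the transition state the labelled atoms bear about as much charge, signs aside, as at the reactant end of the path. In every 100 steps computed alike whose labelled atoms bear about as much charge, signs aside, at the transition state, acetonitrile in the conductor-like model lowers the barrier in 48, raises it in 17 and leaves it about the same in 35: this step belongs to the 35 with about the same barrier; in SMD acetonitrile raises this step's barrier.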